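`C[BH-:8](C)[N+:9](c1ccco1)=[C:3](C)C>>C[B:8](C)[N:9](c1ccco1)[CH:3](C)C`

`COC[N+:9]([BH-:8](C)C)=[C:3](C)C>>COC[N:9]([B:8](C)C)[CH:3](C)C`

Read from left to right, both reactions drawn here are of one class: each is a hydride shift from boron to carbon in the Lewis adduct of a borane and an imine.

Same core in both: B8 bears two methyl groups and H8 and is bonded to N9, and N9 is double-bonded to C3, which bears two methyl groups of its own. Formal charges as drawn: minus on B8, plus on N9. The bond changes are shared too: B8-H8 breaks and H8-C3 forms. C3-N9 drops to a single bond. B8-N9 is drawn single on both sides.

The one change is the third group on N9. The 2-furyl member has a five-membered furan ring there, four carbons and one oxygen, attached through the ring carbon next to the oxygen. The methoxymethyl member has a methylene carbon there, with a methoxy group on it. Either way the group sits directly on N9, an end of C3-N9, and N9 is bonded to both B8 and C3, the two atoms between which H8 shifts. No bond of the group itself forms or breaks.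

Products: neutral, no formal charges left. N9 has three single bonds: to B8, now a three-coordinate boron with two methyl groups; to C3, now the central carbon of an isopropyl group; and to the 2-furyl or methoxymethyl group.

Both members' barriers are counted from the reactant at its lowest located minimum; all barriers here come from one level, B3LYP-D3(BJ)/def2-SVP, in the gas phase; at 1.0 kcal/mol or less a gap counts as too close to call; one set of geometries, from B3LYP-D3(BJ)/def2-SVP, serves both kinds of energy, and the harmonic frequencies come from there too; a zero-point-corrected energy holds the electronic energy and the zero-point energy of the harmonic vibrations.

In electronic energy the barrier is 20.0 kcal/mol for the 2-furyl member and 23.9 kcal/mol for the methoxymethyl member; the gap is 3.9 kcal/mol, and the lower barrier is the 2-furyl member's.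

The 2-furyl member comes to a barrier of 19.1 kcal/mol in the zero-point-corrected energy, the methoxymethyl member to one of 22.6 kcal/mol; the 2-furyl member's is the lower by 3.5 kcal/mol.

The barriers move by -0.9 kcal/mol for the 2-furyl member and by -1.3 kcal/mol for the methoxymethyl member between electronic energy and the zero-point-corrected energy; the gap between the two, counted as the methoxymethyl member's barrier less the 2-furyl member's, changes from +3.9 kcal/mol to +3.5 kcal/mol, by 0.4 kcal/mol.

With 130 pairs of 95 reactions of this class counted, the sizes of the moves have these medians: 1.4 kcal/mol for a barrier, 0.2 kcal/mol for a gap; for eight of ten gaps the move is 0.4 kcal/mol or less; among the 83 pairs with a called gap in electronic energy the order is the same in the zero-point-corrected energy for 80, the other way round for none and too close to call for 3; this pair is among those counted.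

For a further pair of this class, the estimate of the gap in the zero-point-corrected energy is the gap in electronic energy, to within 0.4 kcal/mol in eight cases of ten; a barrier by itself moves by 1.4 kcal/mol in the median, at least twice as far as a gap (0.2 kcal/mol); what is counted is what the change of the kind of energy does to a pair's gap, not the error of the harmonic treatment.

With 0.4 kcal/mol, the move of this pair's gap lies within the allowance of 0.4 kcal/mol; the pair's order holds: the 2-furyl member has the lower barrier in electronic energy and in the zero-point-corrected energy.

How often such an estimate holds was counted on some computed cases of the class; for further cases it may hold less often.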